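The groups at the reacting atoms can be read from the drawn reaction `F[C:8][F:9].CC[C:5]#[C:3]C[Si](C)(C)C>>CC[C:5]1=[C:3](C[Si](C)(C)C)[C@:8]1(F)[F:9]`. C8 carries two fluorine atoms, one of them labelled F9, and has two bonds as drawn. C5 bears an ethyl group, attached through its methylene end. C3 bears a trimethylsilylmethyl group: a methylene carbon links C3 to a silicon atom that holds three methyl groups. As drawn, from left to right, this step is an addition of a singlet carbene to an alkyne (a cyclopropene forms). In the alkyne `CC[C:5]#[C:3]C[Si](C)(C)C`, C3 and C5 are joined by a triple bond, and each of them has one other neighbour. Counted along the chain, the atoms run from the methyl carbon of the ethyl group through its methylene carbon to C5, on to C3, then to the second methylene carbon and the silicon atom. The two ends of the triple bond carry different groups, and neither end carries a hydrogen atom. The other partner, `F[C:8][F:9]`, supplies the one carbon C8 with its two fluorine atoms. Two bonds form in this step, C8-C5 and C8-C3, and both of them end on C8. No bond breaks as drawn, and every atom of the two partners reappears in the product `CC[C:5]1=[C:3](C[Si](C)(C)C)[C:8]1(F)[F:9]`. The triple bond C5-C3 becomes a double bond there. The drawn product has a three-membered ring. Its ring members are C3, C5 and C8, with C5-C3 as the double bond and C8-C5 and C8-C3 as single bonds. C8 has four bonds in the product: to C3, to C5 and to its two fluorine atoms. C5 keeps its ethyl group and C3 keeps its trimethylsilylmethyl group, and each of these two carbons has three neighbours in the product. How far a bond has come means the share that it has made of its change in Wiberg bond order between the path's two ends; energies are electronic, at B3LYP-D3(BJ)/def2-SVP, in the gas phase, counted from the complex of the two partners. The step has a barrier of 6.1 kcal/mol and a reaction energy of -53.3 kcal/mol. At the saddle point C8-C5 measures 2.44 Å (bond order 0.32) and C8-C3 measures 1.96 Å (bond order 0.41). On the mean the two forming bonds have come 33% of their way at the saddle point; the 207 steps of its class computed alike show a median of 27%, eight of ten between 20% and 36%: this step lies inside that span. Halved at the median of their reaction energies, -55.8 kcal/mol, these steps show a median of 25% at the saddle points of the more downhill half and of 32% in the other half: in this class the bonds have come less far at the saddle points of the more downhill steps; this step is of the less downhill half. Three classes, computed alike and ordered by their median reaction energies, each with that median and, behind it, the median of how far the bonds have come at its saddle points: this step's class, 207 steps: -55.8 kcal/mol, 27%; a haloboration of an alkyne, boron and the halogen adding to one side over four centres, 35 steps: -12.2 kcal/mol, 41%; an electrocyclic ring opening of a cyclobutenone to a vinylketene, 709 steps: -1.0 kcal/mol, 59%. A next step of this step's class has 9 points to allow for around the class's median: eight of ten or more of its steps keep within that; less far the more downhill that next step is.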